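The dimethylcarbamoyl member: `CC(C)/[CH:4]=[S+:9]/[O-:7].CN(C)C(=O)[CH:1]=[CH2:2]>>CC(C)[C@H:4]1[S:9][O:7][C@H:1](C(=O)N(C)C)[CH2:2]1`. The cyclobutyl member: `CC(C)/[CH:4]=[S+:9]/[O-:7].C1CC([CH:1]=[CH2:2])C1>>CC(C)[C@@H:4]1[S:9][O:7][C@@H:1](C2CCC2)[CH2:2]1`.

Taken from left to right as drawn, the one reaction is a 1,3-dipolar cycloaddition of a sulfine (a thiocarbonyl oxide) to an alkene and so is the other.

In the dimethylcarbamoyl member and the cyclobutyl member alike, the left-hand side holds the same sulfine: C4 carries an isopropyl group and is double-bonded to S9, which bears a positive formal charge and is joined to O7, which bears a negative one. Beside it stands an alkene, with a methylene end C2 double-bonded to C1. The right-hand side of each reaction is one molecule with a ring of five atoms, running C4, S9, O7, C1, C2. Two bonds are new there: C4-C2 forms between the sulfine carbon and the methylene end, and O7-C1 forms between the sulfine oxygen and the substituted alkene carbon. C4-S9 drops to a single bond, C2-C1 drops to a single bond, and the two formal charges are gone. The one group that is changed stands on C1: a dimethylcarbamoyl group, joined through its carbonyl carbon, in the dimethylcarbamoyl member, and a cyclobutyl group, joined through a ring carbon, in the cyclobutyl member. On the left-hand side this group sits on an alkene carbon; on the right-hand side it sits on the ring carbon bonded to O7, directly on an atom whose bonds change.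

Which member has the lower, that is the more negative, reaction energy is said only for differences above 1.0 kcal/mol; the structures of reactants and products were optimised once, in the gas phase, and both media use them; a reaction energy is, for both members, the difference between the separate, relaxed molecules of the two sides, left-hand side subtracted from right-hand side; only the medium changes; the reaction energies stay electronic and at B3LYP-D3(BJ)/def2-SVP.

In the gas phase, -47.5 kcal/mol is computed as the reaction energy of the dimethylcarbamoyl member, -46.8 kcal/mol as that of the cyclobutyl member; the two differ by 0.7 kcal/mol: too close to call.

For the reaction energy in a conductor-like polarizable continuum model of acetonitrile the calculation returns -42.3 kcal/mol for the dimethylcarbamoyl member and -43.6 kcal/mol for the cyclobutyl member: the cyclobutyl member is lower in reaction energy by 1.3 kcal/mol.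

Run the cyclobutyl member's reaction forwards and the dimethylcarbamoyl member's backwards, on paper: the energy of that exchange is the cyclobutyl member's reaction energy less the dimethylcarbamoyl member's.

On going from the gas phase to the conductor-like model of acetonitrile the reaction energy of the dimethylcarbamoyl member shifts by +5.2 kcal/mol, the one of the cyclobutyl member by +3.2 kcal/mol; the difference reads +0.7 kcal/mol in the gas phase and -1.3 kcal/mol in the conductor-like model of acetonitrile and so changes by 2.0 kcal/mol.

The count for this class covers 480 pairs built from 376 reactions: 0.6 kcal/mol is the median size of a difference's change, 3.4 kcal/mol that of a reaction energy's shift; in eight pairs out of ten the change is 1.1 kcal/mol or less; of 374 pairs with a lower member in the gas phase, that member is still the lower in the conductor-like model of acetonitrile in 338, the other one in none, and the call is too close in 36; this pair was itself counted.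

For one more pair from the class, the difference in the gas phase serves as the estimate in the conductor-like model of acetonitrile, to within 1.1 kcal/mol eight times out of ten; the ranking is kept in 338 of 374 ranked pairs; one reaction energy alone shifts by 3.4 kcal/mol in the median, at least double the 0.6 kcal/mol of a difference; the counts compare one setting with the other and give no verdict on the continuum model.

This pair: a change of 2.0 kcal/mol in the difference, outside the 1.1 kcal/mol that covers eight pairs in ten; in the gas phase no lower member can be named, while in the conductor-like model of acetonitrile the cyclobutyl member lies lower.

How often such an estimate holds was counted on some computed cases of the class; for further cases it may hold less often.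

The def2-SVP basis is too small for the bonds of oxidised sulfur. With the geometries unchanged, a better level, ωB97M-V/def2-TZVP, gives gas-phase reaction energies of -38.2 kcal/mol for the dimethylcarbamoyl member and -37.9 kcal/mol for the cyclobutyl member.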